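`C[C:9](=[O:2])[N-:1][N+:8]#[C:3]c1cccc(C(F)(F)F)c1`

Take the bonds that have to be made and broken, C3-O2 among them, and read them off the reaction as drawn: `C[C:9](=[O:2])[N-:1][N+:8]#[C:3]c1cccc(C(F)(F)F)c1>>C[c:9]1[o:2][c:3](-c2cccc(C(F)(F)F)c2)[n:8][n:1]1`. The step drawn here, read from left to right, is a ring closure of an N-acyl nitrile imine to a 1,3,4-oxadiazole.

What is the reactant? It is an open chain of five atoms in the order O2, C9, N1, N8, C3, with a further group at C9 and another at C3. O2 is a carbonyl oxygen, double-bonded to C9 and bonded to nothing else. C9 also bears a methyl group and N1, and with that methyl group it makes up an acetyl group on N1. N1 carries the formal negative charge and has two neighbours, C9 and N8. N8 carries the formal positive charge; it is joined to N1 by a single bond and to C3 by a triple bond. C3 has two neighbours, N8 and a benzene ring, and that benzene ring carries a trifluoromethyl group meta to C3.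

Which bonds change? One bond is new: C3-O2 forms, and it joins the two ends of the chain. No bond breaks outright. Three bonds change their order instead. C9-O2 drops to a single bond. N1-C9 rises to a double bond. C3-N8 is a triple bond in the reactant and a double bond in the product. The bond between the two nitrogens is drawn single on both sides.

What is new in the product? It has a five-membered ring of O2, C9, N1, N8 and C3. O2 is now bonded to two carbons, C9 bears the methyl group, and C3 bears the benzene ring. The two nitrogens carry no further group, and no atom of the product has a formal charge.

In this class one molecule passes through the saddle point; level, geometries and harmonic frequencies: B3LYP-D3(BJ)/def2-SVP; an ideal gas, 298.15 K, 1 atm; barriers count from the reactant at its lowest located minimum. Added here are the changes in zero-point energy and thermal enthalpy and the entropy term, which is minus the temperature times the change in entropy. In electronic energy 6.0 kcal/mol, in free energy 8.1 kcal/mol: this reaction's correction comes to +2.1 kcal/mol. By itself the entropy term is +3.1 kcal/mol: on one molecule's way to the saddle point, translation and nearly all rotation stay as they were. 97 reactions of the class are counted: their median correction is +0.8 kcal/mol, and four of five run from +0.4 kcal/mol to +1.4 kcal/mol; here it lies over that range. What to try on a further reaction of the class: add 0.8 kcal/mol, allow a margin of 0.6 kcal/mol; at least four cases in five stayed inside that. Here: 6.8 kcal/mol by the sum, 8.1 kcal/mol by the calculation: 1.3 kcal/mol apart, outside the margin.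

How often such an estimate holds was counted on some computed cases of the class; for further cases it may hold less often.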